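`[CH2:2]=[N+:9]=[N-:4].CC(C)(C)/[CH:6]=[CH:3]/[N+](=O)[O-]>>CC(C)(C)[C@@H:6]1[N:4]=[N:9][CH2:2][C@H:3]1[N+](=O)[O-]`

`[CH2:2]=[N+:9]=[N-:4].CO/[CH:6]=[CH:3]/[N+](=O)[O-]>>CO[C@@H:6]1[N:4]=[N:9][CH2:2][C@H:3]1[N+](=O)[O-]`

The two reactions drawn here belong to one class: read from left to right, each is a 1,3-dipolar cycloaddition of a diazo compound to an alkene.

One group differs between the two drawings: the substituent on C6 is tert-butyl in the tert-butyl member and methoxy in the methoxy member. Tert-butyl is attached through its quaternary carbon, methoxy through its oxygen. Everything else in the drawings is identical. One partner is diazomethane in both: the methylene carbon C2 is doubly bonded to the middle nitrogen N9, which carries the positive formal charge, and the terminal nitrogen N4 carries the negative one. The other partner is a nitroalkene: C3 and C6 share a double bond, C3 bears the nitro group, and each of the two carbons carries one hydrogen. For both members, two bonds form, C2-C3 and N4-C6, and none breaks as drawn. C2-N9 drops to a single bond, and C3-C6 drops to a single bond. The varied group sits directly on a reacting atom: C6 is one end of the new N4-C6 bond. Products: a five-membered ring of C6, N4, N9, C2 and C3, with a nitrogen-nitrogen double bond between N4 and N9. The ring keeps the nitro group on C3 and has tert-butyl or methoxy on C6.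

Gaps of 1.0 kcal/mol or less are left uncalled; both members' barriers are counted from the separated molecules; the kind of energy and the level stay the same throughout: electronic energy, at B3LYP-D3(BJ)/def2-SVP; the geometries come from the gas phase for both media.

In the gas phase one finds a barrier of 9.5 kcal/mol for the tert-butyl member and of 13.7 kcal/mol for the methoxy member; between the two lies a gap of 4.2 kcal/mol, the tert-butyl member being the lower.

The barriers in a conductor-like polarizable continuum model of acetonitrile are 10.1 kcal/mol for the tert-butyl member and 15.2 kcal/mol for the methoxy member: the tert-butyl member has the lower one, by 5.1 kcal/mol.

With the change of medium the tert-butyl member's barrier moves by +0.6 kcal/mol and the methoxy member's by +1.5 kcal/mol: the gap (the methoxy member's barrier less the tert-butyl member's) goes from +4.2 kcal/mol to +5.1 kcal/mol and so moves by 0.9 kcal/mol.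

Across 120 counted pairs of 137 reactions in this class, the same change of medium moves a barrier by 0.8 kcal/mol in the median and a pair's gap by 0.5 kcal/mol, sizes without sign; eight of ten gaps move by 1.1 kcal/mol or less; of the 100 pairs whose gap is called in the gas phase, the order is kept in the conductor-like model of acetonitrile by 95, turned round by none and too close to call for 5; the count holds this pair too.

If a further pair of this class is in question, carry the gap over from the gas phase to the conductor-like model of acetonitrile unchanged and allow 1.1 kcal/mol, which covers eight cases of ten; the barriers themselves move somewhat further: 0.8 kcal/mol in the median against 0.5 kcal/mol, less than twice as far; none of these numbers says how accurate the continuum model is.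

This pair's own move of the gap, 0.9 kcal/mol, lies within the 1.1 kcal/mol of eight in ten; the tert-butyl member has the lower barrier in the gas phase and in the conductor-like model of acetonitrile alike: the order holds.

How often such an estimate holds was counted on some computed cases of the class; for further cases it may hold less often.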